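`C1CC12[CH:2]=[CH:6][CH:7]=[CH:8]2.C[C:3](c1ccccc1)=[S:4]`

The ring of reacting atoms at the saddle point of this step has six members, C2, C6, C7, C8, S4 and C3, and the arrangement there is exo, with phenyl as the reference group. The reaction as drawn is `C1CC12[CH:2]=[CH:6][CH:7]=[CH:8]2.C[C:3](c1ccccc1)=[S:4]>>C[C@@:3]1(c2ccccc2)[C@@H:2]2C3(CC3)[C@@H:8]([CH:7]=[CH:6]2)[S:4]1`. As drawn, from left to right, this step is a hetero-Diels-Alder reaction of a diene with a thiocarbonyl compound. The diene `[CH:6]1=[CH:2]C2([CH:8]=[CH:7]1)CC2` is a cyclopentadiene ring whose saturated carbon is also a member of a cyclopropane ring. That carbon is bonded to C2 and to C8, the two ends of the diene, and each of these ends carries one hydrogen. C2 is double-bonded to C6, C7 is double-bonded to C8, and C6 and C7, each with one hydrogen, are joined by a single bond. The thiocarbonyl compound `C[C:3](=[S:4])c1ccccc1` has C3 double-bonded to the sulfur atom S4, and C3 also carries a methyl group and a phenyl group. Two bonds form: C2-C3 joins one diene end to the thiocarbonyl carbon, and C8-S4 joins the other end to sulfur. C3-S4 drops to a single bond. C2-C6 and C7-C8 each drop to a single bond, and C6-C7 rises to a double bond. The product is a bridged skeleton with C2 and C8 as bridgeheads, spanned by C3 and S4, by C6 and C7, and by the cyclopropane carbon. C3 now bears the methyl group, the phenyl group, S4 and C2, and S4 is a sulfide sulfur bonded to C3 and C8. The two barriers told here count from the separated molecules; in this class two molecules meet at the saddle point; all at B3LYP-D3(BJ)/def2-SVP, geometries and harmonic frequencies too, as ideal gases at 298.15 K and 1 atm each. Three terms lead from the electronic barrier to the free energy of activation: zero-point energy, thermal enthalpy, and minus the temperature times the entropy, each as a change. The electronic barrier of this step, 5.4 kcal/mol, becomes 20.2 kcal/mol in free energy: the correction amounts to +14.8 kcal/mol. Taken alone the entropy term amounts to +14.2 kcal/mol; joining two freely moving molecules into one unit at the saddle point trades translation and rotation for vibration. +14.7 kcal/mol is the median correction over 148 of the class's steps, and +13.8 kcal/mol to +15.8 kcal/mol holds four in five of them; the step told here lies inside that range. With only the electronic barrier of a further step in hand: add 14.7 kcal/mol, keep 1.1 kcal/mol as margin; at least four of five counted steps lay inside. Tried on this step: 5.4 kcal/mol and 14.7 kcal/mol add up to 20.1 kcal/mol; the calculation gives 20.2 kcal/mol: 0.1 kcal/mol off, inside the margin.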